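What sits on the reacting atoms in `CC(=O)[N-:3][N+:6](C)=[CH2:4].C[C:7]#[C:5]C=O>>CC(=O)[N:3]1[N:6](C)[CH2:4][C:5](C=O)=[C:7]1C`? N3 carries an acetyl group and a formal negative charge. Its neighbour N6 carries a methyl group and a formal positive charge, and N6 is doubly bonded to C4, a methylene end with two hydrogens.

As drawn, from left to right, this step is a 1,3-dipolar cycloaddition of an azomethine imine to an alkyne.

What does the alkyne bring? Its triple bond joins C5 and C7. C5 bears a formyl group, and C7 bears a methyl group.

What is new on the product side? Two bonds form: C4-C5 joins the methylene carbon to the carbon with the formyl group, and N3-C7 joins the nitrogen with the acetyl group to the carbon with the methyl group.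

What is gone? No drawn bond breaks. C4-N6 drops to a single bond, and C5-C7, triple in the alkyne, is a double bond in the product. The formal charges on N3 and N6 are gone as well.

What molecule stands on the product side? The product `CC(=O)N1C(C)=C(C=O)CN1C` is a neutral five-membered ring of two adjacent nitrogens and three carbons.

By reaction energy is meant the difference between the separate, relaxed molecules of the two sides; one set of geometries, optimised at B3LYP-D3(BJ)/def2-SVP, serves both levels; electronic energies in the gas phase are used throughout.

The reaction energy of this step is -62.4 kcal/mol at B3LYP/def2-SVP, -71.6 kcal/mol at B3LYP-D3(BJ)/def2-SVP, a shift of -9.2 kcal/mol.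

Among the 137 steps counted for this class, the shift has a median of -7.9 kcal/mol, eight of ten from -9.4 kcal/mol to -6.8 kcal/mol; this step is among those counted and lies inside that span.

For a further step of this class, take 7.9 kcal/mol off its reaction energy at B3LYP/def2-SVP to estimate the one at B3LYP-D3(BJ)/def2-SVP, give or take 1.5 kcal/mol, as far as that span reaches from the median; the margin is on the shift between the two levels alone, not on how accurate either level is.

Applied to this step, the rule turns -62.4 kcal/mol into -70.3 kcal/mol (less 7.9 kcal/mol), where B3LYP-D3(BJ)/def2-SVP gives -71.6 kcal/mol, 1.3 kcal/mol away, inside the margin.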